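At the reactant end of the path stands `N#C[C@@H:8]1[O:3][CH2:9][CH2:2]1`, a ring of four atoms as drawn: the oxygen O3, the methylene carbons C9 and C2, and the carbon C8, which bears the cyano group and one hydrogen. Around the ring O3 is bonded to C8 and to C9, C9 to C2, and C2 to C8. The products are `[CH2:9]=[CH2:2]`, built from C9 and C2, and `N#C[CH:8]=[O:3]`, in which C8 keeps its cyano group and is joined to O3 alone among the former ring atoms.

Reading the two sides against each other gives the bonds that change. C8-C2 breaks, and C9-O3 breaks; these are the two ring bonds that stand opposite each other. The two remaining ring bonds survive and pass into the fragments: C2-C9 rises to a double bond in the alkene, and C8-O3 rises to a double bond in the carbonyl group. All four reacting atoms are the ring atoms themselves, so the ring is cut into two pieces of two atoms each, and the cyano group is carried along on C8 as drawn.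

Several things are left open by the drawn structures. How long are the two breaking bonds, and what bond order do they keep, near the start of the stretch in which the bonds change? Where on that stretch does the transition state lie? How high is the barrier? And what remains of the two bonds near the product end?

Two conventions are needed for the answers. For the bonds, charges are IAO charges and bond orders are Wiberg bond orders in the IAO basis. For the heights along the path, energies are given in electronic energy at B3LYP-D3(BJ)/def2-SVP in the gas phase, unless something else is named, and a barrier is counted from the minimum at the reactant end of the path.

The place to look near the start of the stretch is the pair of opposite ring bonds, one from C8 to a methylene carbon, the other from O3 to the second methylene carbon. The computed path shows that at 5% of the stretch of the path in which the bonds change the electronic energy at B3LYP-D3(BJ)/def2-SVP in the gas phase is 25.5 kcal/mol above the minimum at the reactant end of the path, with C8-C2 at 1.61 Å (bond order 0.95), C9-O3 at 1.79 Å (0.86).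

The next thing to look for is the top of the path, where the four reacting atoms still form a ring of four atoms. In the calculation, the transition state comes at 51% of the stretch of the path in which the bonds change. As to its character, judged by how far the bond changes have come, the transition state is central. How far has each breaking bond come on the way there? For the carbon-carbon bond, C8-C2 is half changed at 51% of the stretch of the path in which the bonds change, and for the carbon-oxygen bond, C9-O3 is half changed at 46% of that stretch. Regarding the profile as a whole, the path has a single stage.

How high is the top? The optimised saddle point corresponds to a barrier in electronic energy above the minimum at the reactant end of the path at B3LYP-D3(BJ)/def2-SVP in the gas phase that comes to 66.0 kcal/mol. A single-point energy on the same geometries yields a barrier in electronic energy above the minimum at the reactant end of the path at ωB97M-V/def2-TZVP//B3LYP-D3(BJ)/def2-SVP in the gas phase that comes to 68.9 kcal/mol.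

Beyond the top, what there is to look at is the same pair of atom contacts, now between the alkene carbons on one side and the carbonyl fragment on the other. Close to the product end, at 96% of the stretch of the path in which the bonds change the electronic energy at B3LYP-D3(BJ)/def2-SVP in the gas phase is 35.7 kcal/mol above the minimum at the reactant end of the path, with C8-C2 at 2.30 Å (bond order 0.07), C9-O3 at 2.41 Å (0.05).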